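In `O=c1o[c:9](C(F)(F)F)[cH:3][cH:1][cH:5]1` a trifluoromethyl group sits on C9, the ring carbon bonded to the ring oxygen, and in `O=c1o[c:9](-c2ccccc2)[cH:3][cH:1][cH:5]1` a phenyl group sits on that same atom. The ring carbonyl is bonded to C5, and C3 and C1 link C5 to C9. The partner in both members is `CS[C:7]#[CH:4]`, with a methylthio group on C7 and a hydrogen on C4. Drawn out for the trifluoromethyl member, the reaction is `O=c1o[c:9](C(F)(F)F)[cH:3][cH:1][cH:5]1.CS[C:7]#[CH:4]>>CS[C:7]1=[CH:4][C@@H:5]2C(=O)O[C@@:9]1(C(F)(F)F)[CH:3]=[CH:1]2`. Two bonds form, C5-C4 and C9-C7. The group that varies stands directly on an atom that gains a bond, while C5, C4 and C7 carry the same substituents in both members.

The forecaster reasoned that the ring should act as the acceptor and the sulfur-substituted alkyne as the donor. It reasoned that anything making the ring more electron-poor should lower the barrier. The trifluoromethyl group on C9 was thought to pull the frontier orbitals of the ring down. The phenyl group would lose its conjugation with the ring as C9 pyramidalized, and it would also weaken the acceptor role by mild donation. The forecaster concluded that the trifluoromethyl member would have the lower barrier, and that the gap between the two should be clear.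

Unless something else is named, an energy here is an electronic energy at ωB97M-V/def2-TZVP on geometries from B3LYP-D3(BJ)/def2-SVP in the gas phase, and a barrier is counted from the separated molecules. The blind forecast that the trifluoromethyl member would have the lower barrier does not hold: the barrier in electronic energy above the separated molecules at ωB97M-V/def2-TZVP//B3LYP-D3(BJ)/def2-SVP in the gas phase for the trifluoromethyl member, 22.4 kcal/mol, is higher than that for the phenyl member, 20.6 kcal/mol. On the distance between the two barriers, the blind forecast of 3.0 kcal/mol for the gap by which the trifluoromethyl member would lie below the other, both barriers taken in electronic energy above the separated molecules at ωB97M-V/def2-TZVP//B3LYP-D3(BJ)/def2-SVP in the gas phase, came out 4.8 kcal/mol too large. In the calculation, the barrier in electronic energy above the separated molecules at ωB97M-V/def2-TZVP//B3LYP-D3(BJ)/def2-SVP in the gas phase of the phenyl member lies 1.8 kcal/mol below that of the trifluoromethyl member.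

The two transition states are compared next through their bond orders and charges. The bond orders are of Wiberg's kind, in the IAO basis and the charges are IAO charges, at B3LYP-D3(BJ)/def2-SVP. Along the path, the transition state is early in both members. The atom to ask about now is C9, which carries the varied group. The charge on C9 at the transition state of the phenyl member, 0.23 e, is more positive than that at the transition state of the trifluoromethyl member, 0.17 e. The two forming bonds, C5-C4 and C9-C7, raise the question of how evenly they change. The synchronicity at the transition state of the phenyl member, 0.78, is smaller than that at the transition state of the trifluoromethyl member, 0.87. For the other reacting atoms and the progress of the bonds, the two members are about the same in the mean share of their change in bond order that the two forming bonds have made, the charge on C5, the charge on C4 and the charge on C7, all at the transition state. Where the step ends is the next question. The reaction energy in electronic energy between the separate, relaxed molecules of the two sides at ωB97M-V/def2-TZVP//B3LYP-D3(BJ)/def2-SVP in the gas phase for the phenyl member, -38.1 kcal/mol, is higher than that for the trifluoromethyl member, -41.0 kcal/mol. Last comes the level used for the geometries, where the barrier in electronic energy above the separated molecules at B3LYP-D3(BJ)/def2-SVP in the gas phase for the phenyl member, 15.8 kcal/mol, is lower than that for the trifluoromethyl member, 17.5 kcal/mol.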